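The case is a single rearrangement, `C/[C:6]([C:8](=[O:1])[C:4](=O)O)=[CH:5]\O>>C[C:6](=[C:8]=[O:1])[C@H:5](O)[C:4](=O)O`. In the reactant `C/[C:6](=[CH:5]\O)[C:8](=[O:1])[C:4](=O)O`, C6 carries a methyl group, the ketone carbon C8 and a double bond to C5. C5 bears a hydroxyl group and one hydrogen. C8 is double-bonded to O1 and is joined to C4, the carbon of the carboxylic acid group. In the product `C[C:6](=[C:8]=[O:1])[C@H:5](O)[C:4](=O)O` the acid group stands on C5, which has become a carbon with four single bonds, and C8 keeps two neighbours only, C6 and O1.

Read off the drawings, the acid carbon leaves C8 and arrives at C5. C4-C8 breaks. C4-C5 forms. C6-C5 drops to a single bond, and C8-C6 rises to a double bond, so that C6, C8 and O1 make up a cumulated unit in the product. At the saddle point four of the five labelled atoms form a ring, and one of the changing bonds lies outside that ring.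

The saddle point and the minima on both sides were optimised at B3LYP-D3(BJ)/def2-SVP in the gas phase; the two remaining levels enter as single points on those geometries. What stays open from the drawings is this: how high is the barrier for moving a carboxyl carbon across C6, and how does the number differ among the three levels for this one saddle point?

A convention comes before any energy: energies are given in electronic energy at B3LYP-D3(BJ)/def2-SVP in the gas phase, unless something else is named, and a barrier is counted from the minimum at the reactant end of the path. With the geometries held as described, the barrier in electronic energy above the minimum at the reactant end of the path in the gas phase, always with the saddle point and the minima on both sides as optimised at B3LYP-D3(BJ)/def2-SVP, comes to 77.1 kcal/mol at B3LYP-D3(BJ)/def2-SVP, 77.4 kcal/mol at M06-2X/def2-TZVP and 76.7 kcal/mol at ωB97M-V/def2-TZVP.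

The reaction energy is a separate matter. The geometry's own level yields a reaction energy in electronic energy between the minima at the two ends of the path at B3LYP-D3(BJ)/def2-SVP in the gas phase that comes to 18.1 kcal/mol. The first single-point level returns a reaction energy in electronic energy between the minima at the two ends of the path at M06-2X/def2-TZVP//B3LYP-D3(BJ)/def2-SVP in the gas phase that comes to 13.0 kcal/mol. The second single-point level returns a reaction energy in electronic energy between the minima at the two ends of the path at ωB97M-V/def2-TZVP//B3LYP-D3(BJ)/def2-SVP in the gas phase that comes to 13.4 kcal/mol.

There remain the shifts of the barrier, taken in the same order of levels. For the first of them, set against B3LYP-D3(BJ)/def2-SVP, M06-2X/def2-TZVP//B3LYP-D3(BJ)/def2-SVP moves the barrier, counted from the minimum at the reactant end of the path, by 0.4 kcal/mol, which counts as about the same, both in electronic energy in the gas phase. For the second, set against B3LYP-D3(BJ)/def2-SVP, ωB97M-V/def2-TZVP//B3LYP-D3(BJ)/def2-SVP moves the barrier, counted from the minimum at the reactant end of the path, by 0.4 kcal/mol, which counts as about the same, both in electronic energy in the gas phase.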